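In the reaction `C[C:2](Cl)=[C:7]=O.C[C:3](F)=[C:4]=O>>C[C@:2]1(Cl)[C:7](=O)[C@@:3](C)(F)[C:4]1=O`, a methyl group and a halogen sit on the terminal carbon of each partner. The step drawn here, read from left to right, is a [2+2] cycloaddition of two ketenes to a cyclobutane-1,3-dione. In the chlorine-bearing ketene `C[C:2](Cl)=[C:7]=O`, C2 carries the chlorine and a methyl group and is doubly bonded to C7, and C7 is in turn doubly bonded to its oxygen, so C7 holds two cumulated double bonds. The fluorine-bearing ketene `C[C:3](F)=[C:4]=O` is built the same way: C3 carries the fluorine and a methyl group and is doubly bonded to C4, and C4 is doubly bonded to its oxygen. Neither C7 nor C4 bears a hydrogen or a halogen; each is bonded only to its oxygen and its carbon neighbour in the ketene. The two partners differ in one atom, the halogen. They are joined crosswise. C2 of the chlorine-bearing partner bonds to C4 of the fluorine-bearing partner, giving the new bond C2-C4, and C3 of the fluorine-bearing partner bonds to C7 of the chlorine-bearing partner, giving the new bond C7-C3. Two bonds thus form, each from a halogen-bearing carbon to the carbonyl carbon of the other molecule. In the same step C2-C7 drops to a single bond, and C3-C4 drops to a single bond. The new ring in `C[C@:3]1(F)[C:4](=O)[C@@:2](C)(Cl)[C:7]1=O` has four carbons, C2, C7, C3 and C4 in that sequence, so carbonyl carbons and halogen-bearing carbons alternate around it. C2 now bears chlorine and methyl, C3 bears fluorine and methyl, and both are drawn with a defined configuration. Counted from the complex of the two partners: electronic energies, gas phase, geometries from B3LYP-D3(BJ)/def2-SVP throughout. From the separated molecules this step's barrier at B3LYP-D3(BJ)/def2-SVP reads 1.5 kcal/mol; they first bind to a complex 6.4 kcal/mol below them, and from that complex the barriers here are counted. The depth of the complex is no sharp number here: in a double-zeta basis close partners borrow each other's basis functions, and that lowers both the complex and the transition state by a few kcal/mol against the separated molecules. This step's barrier reads 7.9 kcal/mol at B3LYP-D3(BJ)/def2-SVP and 10.6 kcal/mol at ωB97M-V/def2-TZVP, a move by +2.7 kcal/mol. In its class, 102 steps computed alike, the same change comes to +2.5 kcal/mol in the median and to between +1.8 kcal/mol and +3.6 kcal/mol in eight of ten: this step lies inside that span. A next step of this class computed alike: its barrier at B3LYP-D3(BJ)/def2-SVP plus the class's median, give or take 1.1 kcal/mol, is what to expect at ωB97M-V/def2-TZVP: it held in eight of ten or more of these steps. This step's own sum, 10.4 kcal/mol, misses its barrier at ωB97M-V/def2-TZVP by 0.2 kcal/mol: within the allowance; with nothing added the two barriers lie 2.7 kcal/mol apart; this step is itself among the 102 steps counted.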